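The reaction as drawn is `COC(=O)[c:9]1c(=O)o[cH:4][cH:1][cH:2]1.O=[N+]([O-])[CH:3]=[CH2:6]>>COC(=O)[C@:9]12C(=O)O[C@H:4]([CH:1]=[CH:2]1)[CH2:6][C@@H:3]2[N+](=O)[O-]`, and its structures already say which groups stand at the reacting atoms. One partner is the pyrone `COC(=O)[c:9]1c(=O)o[cH:4][cH:1][cH:2]1`, a six-membered ring of five carbons and one oxygen. The ring oxygen is bonded to C4 and to a carbonyl carbon, and that carbonyl carbon is bonded to C9. From C9 the ring runs on through C2 and C1 to C4, and each of these three carbons carries one hydrogen. C9 carries no hydrogen; it bears a methyl ester group and stands next to the ring carbonyl carbon. The other partner is the alkene `O=[N+]([O-])[CH:3]=[CH2:6]`. C3 bears a nitro group and one hydrogen, and C6 is a methylene end with two hydrogens and no other group.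

As drawn, from left to right, this step is a Diels-Alder reaction of a 2-pyrone with an alkene.

Two bonds form, C9-C3 and C4-C6. The bond C9-C3 joins the ring carbon that bears the ester group to the alkene carbon that bears the nitro group, so a group other than hydrogen stands at each of its ends. The bond C4-C6 joins the ring carbon bonded to the ring oxygen to the methylene end. No bond breaks in this drawing. Within the pyrone ring the double bonds move: C9-C2 drops to a single bond, C1-C4 drops to a single bond, and C2-C1 rises to a double bond. In the alkene, C3-C6 drops to a single bond.

The product `COC(=O)[C@:9]12C(=O)O[C@H:4]([CH:1]=[CH:2]1)[CH2:6][C@@H:3]2[N+](=O)[O-]` is a bicyclic lactone. C9 and C4 are its bridgeheads, and three bridges of two atoms each link them: the carbonyl carbon with the ring oxygen, C2 with C1, and C3 with C6. C9 now has four carbon neighbours: the ester carbon, the lactone carbonyl carbon, C2 and C3. C4 holds the ring oxygen, one hydrogen, C1 and C6. C3 still carries its nitro group and its hydrogen, and C6 is a methylene link between C3 and C4.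

Where along the path the saddle point lies, and how this step stands among others of its class, lies beyond the drawing and is a matter for the calculation.

At B3LYP-D3(BJ)/def2-SVP in the gas phase: electronic energies, counted from the complex of the two partners; a bond's progress is the share made of its change in Wiberg bond order between the path's two ends. The barrier comes to 18.8 kcal/mol, the reaction energy to -18.9 kcal/mol. The saddle point has C9-C3 at 2.38 Å (bond order 0.28) and C4-C6 at 2.02 Å (bond order 0.48). The 181 steps of its class, computed alike, have a median of 40% for how far the two forming bonds have come at the saddle point, and eight of ten lie between 37% and 43%; here it is 39% on the mean: this step lies inside that span. Cut in two at their median reaction energy, -14.4 kcal/mol, these steps stand so: the more downhill half has its saddle points at a median of 40%, the other half at 41%: within a point of each other: in this class the two halves do not part; this step is of the more downhill half. Three classes, computed alike and ordered by their median reaction energies, each with that median and, behind it, the median of how far the bonds have come at its saddle points: a 1,2-shift of hydrogen in a singlet carbene, 127 steps: -55.2 kcal/mol, 48%; this step's class, 181 steps: -14.4 kcal/mol, 40%; a cheletropic loss of carbon monoxide from a cyclic ketone to a diene, 389 steps: +28.9 kcal/mol, 58%. Within 3 points of the median of this step's class: there lie eight of ten or more of its steps, and so much a next step of the class has to allow for. This step's reaction energy is better taken from ωB97M-V/def2-TZVP, which on the same geometries gives -26.2 kcal/mol. At ωB97M-V/def2-TZVP the median reaction energy for this step's class would be about -21 kcal/mol in place of -14.4 kcal/mol.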